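`CC(C)(C)C=[C:6]=[O:2].O=[C:5]=[CH:9]Cl`

Two bonds have to be made. C9-C6 forms, joining the chlorine-bearing carbon of `O=[C:5]=[CH:9]Cl` to the carbon that carries O2 in `CC(C)(C)C=[C:6]=[O:2]`. C5-O2 forms, joining the carbonyl carbon of `O=[C:5]=[CH:9]Cl` to the oxygen of `CC(C)(C)C=[C:6]=[O:2]`. Nothing has to break outright. C9-C5 drops to a single bond, and C6-O2 drops to a single bond. The product `CC(C)(C)/C=[C:6]1\[O:2][C:5](=O)[C@H:9]1Cl` holds a four-membered ring of C6, O2, C5 and C9, with chlorine on C9 and a carbonyl group on C5.

The step drawn here, read from left to right, is a [2+2] cycloaddition of two ketenes to a 4-alkylidene beta-lactone (the diketene type).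

The saddle point and the minima on both sides were optimised at B3LYP-D3(BJ)/def2-SVP, and every other level is a single point on those geometries. How high is the barrier, and how much does that number differ from level to level?

For everything that comes now, unless something else is named, an energy here is an electronic energy at B3LYP-D3(BJ)/def2-SVP in the gas phase, and a barrier is counted from the separated molecules. The calculation arrives at a barrier of 16.4 kcal/mol in electronic energy above the separated molecules at B3LYP-D3(BJ)/def2-SVP in the gas phase.

What stands at the other levels? A different basis set comes with the same functional in a barrier of 15.5 kcal/mol in electronic energy above the separated molecules at B3LYP-D3(BJ)/6-31G(d)//B3LYP-D3(BJ)/def2-SVP in the gas phase. Two further levels differ in functional and basis set alike. One of them brings a barrier of 15.3 kcal/mol in electronic energy above the separated molecules at PBE0-D3(BJ)/def2-TZVP//B3LYP-D3(BJ)/def2-SVP in the gas phase. The other brings a barrier of 20.0 kcal/mol in electronic energy above the separated molecules at ωB97X-D/6-311+G(d,p)//B3LYP-D3(BJ)/def2-SVP in the gas phase.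

And the energy between the two sides of the reaction? The computed starting value is a -32.7 kcal/mol reaction energy in electronic energy between the separate, relaxed molecules of the two sides at B3LYP-D3(BJ)/def2-SVP in the gas phase. Beside it stands a -34.6 kcal/mol reaction energy in electronic energy between the separate, relaxed molecules of the two sides at B3LYP-D3(BJ)/6-31G(d)//B3LYP-D3(BJ)/def2-SVP in the gas phase. The third value is a -35.3 kcal/mol reaction energy in electronic energy between the separate, relaxed molecules of the two sides at PBE0-D3(BJ)/def2-TZVP//B3LYP-D3(BJ)/def2-SVP in the gas phase. The fourth is a -32.1 kcal/mol reaction energy in electronic energy between the separate, relaxed molecules of the two sides at ωB97X-D/6-311+G(d,p)//B3LYP-D3(BJ)/def2-SVP in the gas phase.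

How large is each shift of the barrier against the geometry's own level? Taking the single points in the same order, going from B3LYP-D3(BJ)/def2-SVP to B3LYP-D3(BJ)/6-31G(d)//B3LYP-D3(BJ)/def2-SVP, in electronic energy in the gas phase, moves the barrier, counted from the separated molecules, by 0.9 kcal/mol, which counts as about the same. For the next one, going from B3LYP-D3(BJ)/def2-SVP to PBE0-D3(BJ)/def2-TZVP//B3LYP-D3(BJ)/def2-SVP, in electronic energy in the gas phase, lowers the barrier, counted from the separated molecules, by 1.1 kcal/mol. Finally, going from B3LYP-D3(BJ)/def2-SVP to ωB97X-D/6-311+G(d,p)//B3LYP-D3(BJ)/def2-SVP, in electronic energy in the gas phase, raises the barrier, counted from the separated molecules, by 3.6 kcal/mol.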